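`O=c1o[cH:7][cH:5][cH:8][c:4]1C(F)(F)F.[CH:3]#[CH:9]>>O=C1O[C@H:7]2[CH:5]=[CH:8][C@:4]1(C(F)(F)F)[CH:3]=[CH:9]2`

`O=c1o[cH:7][cH:5][cH:8][c:4]1C(F)(F)F.Br[C:9]#[CH:3]>>O=C1O[C@@H:7]2[CH:5]=[CH:8][C@@:4]1(C(F)(F)F)[CH:3]=[C:9]2Br`

The pair shown is made of two reactions of a single class: from left to right as drawn, a Diels-Alder reaction of a 2-pyrone with an alkyne each time.

Same in both: the pyrone on the left-hand side, with the trifluoromethyl group on its ring carbon C4, and every bond change between labelled atoms. Its partner on that side is an alkyne with the triple bond C3-C9. The hydrogen member's alkyne carries hydrogen on C3 and on C9; the bromo member's carries hydrogen on C3 and a bromine atom on C9. The right-hand side is one bicyclic molecule. Two bonds form, C4-C3 and C7-C9, and no connection between labelled atoms is gone. C4 and C7 are now bridgeheads, linked by three bridges of two atoms each: C8 and C5, C3 and C9, the carbonyl carbon and the ring oxygen. C4-C8 drops to a single bond, and so does C5-C7. C8-C5 rises to a double bond. C3-C9 is a double bond on the right-hand side. Note to self: the one group that changes is the one on C9, hydrogen in the hydrogen member and bromine in the bromo member. On the left-hand side it sits directly on an atom whose bonds change, at the alkyne end. On the right-hand side it sits on that same atom, a double-bonded carbon joined to C7 by the new bond, with C3 between it and C4.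

Structures are not part of the comparison: reactants and products are those of B3LYP-D3(BJ)/def2-SVP, and so are the harmonic frequencies; lower means more negative or less positive, and a lower member is named only where the two differ by more than 1.0 kcal/mol; the level B3LYP-D3(BJ)/def2-SVP and the gas phase are common to the four reaction energies; either member's reaction energy is a difference between the separate, relaxed molecules of the two sides: right-hand side less left-hand side; free energy is meant at 298.15 K, with each molecule as an ideal gas at 1 atm; where two molecules become one, the free motion of two is traded for vibration in one, and the entropy so lost puts the reaction energy in free energy above the electronic one.

The reaction energies in electronic energy are -38.8 kcal/mol (the hydrogen member) and -42.7 kcal/mol (the bromo member); the two differ by 3.9 kcal/mol, with the bromo member the lower.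

In free energy the reaction energy of the hydrogen member is -22.6 kcal/mol and that of the bromo member -26.5 kcal/mol: the bromo member is lower in reaction energy by 3.9 kcal/mol.

The difference, the bromo member's reaction energy less the hydrogen member's, is itself a reaction energy: that of a formal exchange, the bromo member's reaction run forwards and the hydrogen member's run backwards.

On going from electronic energy to free energy the reaction energy of the hydrogen member shifts by +16.2 kcal/mol, the one of the bromo member by +16.2 kcal/mol: the difference stays at -3.9 kcal/mol, the same to the tenth.

From 315 reactions of this class 533 pairs were formed and counted: by size, reaction energies shift by 17.9 kcal/mol in the median and differences change by 0.6 kcal/mol; eight in ten differences change by no more than 1.9 kcal/mol; of 414 pairs with a lower member in electronic energy, that member is still the lower in free energy in 359, the other one in 2, and the call is too close in 53; that count includes this pair.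

Looking ahead to the next pair of this class, take the difference as it stands in electronic energy and use that value in free energy: eight pairs out of ten stay within 1.9 kcal/mol; the lower member stays the lower in 359 of 414 pairs that can be ranked; the 0.6 kcal/mol of a difference compares with 17.9 kcal/mol for a reaction energy on its own: at least double; agreement between the two settings is counted; the accuracy of the harmonic treatment is a separate matter.

The rule holds exactly here: the difference is the same to the tenth at both settings; the ranking is the same both times: the bromo member lies lower in electronic energy and in free energy.

How often such an estimate holds was counted on some computed cases of the class; for further cases it may hold less often.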